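`CO[c:3]1o[cH:2][cH:1][cH:4]1.C[N:6]=[O:8]`

The question: which bonds change when this methoxy-substituted furan meets nitrosomethane, and how high is the barrier of the step? The methoxy group sits on C3 of the furan `CO[c:3]1o[cH:2][cH:1][cH:4]1`, right beside the ring oxygen, and the methyl group sits on N6 of nitrosomethane `C[N:6]=[O:8]`. The reaction as drawn is `CO[c:3]1o[cH:2][cH:1][cH:4]1.C[N:6]=[O:8]>>CO[C@:3]12O[C@H:2]([CH:1]=[CH:4]1)[O:8][N:6]2C`. As drawn, from left to right, this step is a hetero-Diels-Alder reaction of a diene with a heterodienophile.

The furan is a five-membered ring in which the ring oxygen links C3 and C2. C3 carries the methoxy group and C2 carries a hydrogen, and these two carbons are the ends of the diene, which runs C3, C4, C1, C2. C4 and C1 each bear a hydrogen and link the two ends on the other side of the ring. In the partner, N6 and O8 are joined by a double bond as drawn, and O8 bears no further group.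

Two bonds form: C3-N6 joins the methoxy-bearing carbon to the nitrogen, and C2-O8 joins the other end of the diene to the oxygen. C3-C4 and C1-C2 each drop to a single bond, C4-C1 rises to a double bond, and N6-O8 drops to a single bond. At the saddle point the reacting atoms form a ring of six atoms, and its shape is exo.

The product `CO[C@:3]12[CH:4]=[CH:1][C@H:2]([O:8][N:6]1C)O2` is bicyclic: a new nitrogen-oxygen bridge spans C3 and C2, which stay linked by the ring oxygen and by the carbon pair C4 and C1. C3 now bears the methoxy group, the ring oxygen, C4 and N6, and C2 bears its hydrogen, the ring oxygen, C1 and O8.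

Electronic energies in the gas phase, barriers from the separated molecules; both levels on geometries from B3LYP-D3(BJ)/def2-SVP. Between B3LYP-D3(BJ)/def2-SVP and B3LYP-D3(BJ)/def2-TZVP this step's barrier moves by +4.7 kcal/mol: from 14.4 kcal/mol to 19.1 kcal/mol. The 638 steps of its class computed alike show +3.9 kcal/mol in the median for that change, eight of ten between +3.0 kcal/mol and +4.9 kcal/mol: this step lies inside that span. Add the class's median to a barrier at B3LYP-D3(BJ)/def2-SVP: in eight of ten or more of these steps the sum lay within 1.0 kcal/mol of the barrier at B3LYP-D3(BJ)/def2-TZVP; on a next step of the class allow for as much. On this step itself 14.4 kcal/mol with the median added gives 18.3 kcal/mol, 0.8 kcal/mol from the 19.1 kcal/mol at B3LYP-D3(BJ)/def2-TZVP: within that allowance.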